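I read the drawn step: `c1c(c(c[c:4]c1OC[CH:2]=[CH2:7])O)[C@]1(C[C@@H]2C[C@H]1CC2)c1ccccc1>>c1ccccc1[C@@]1(C[C@H]2CC[C@@H]1C2)c1c(c[c:4]2[CH2:7][CH:2]COc2c1)O`. C4 is a ring carbon with no hydrogen, and it carries the unpaired electron. Its neighbour bears the ether oxygen of the allyl group. C2 is the inner alkene carbon. C7 is the terminal methylene. The hydroxyl group and the bicyclic group with its phenyl ring stand at other positions on the same ring.

Now the bonds. C7-C4 forms. C7-C2 drops to a single bond. In the product the unpaired electron sits on C2. As drawn, the step is an attack of an aryl radical on an allyl group that makes a six-membered ring.

What would one expect from the structures alone? The forecaster reasoned that the aryl radical should be highly reactive, with its unpaired electron in an in-plane orbital of strong s character. The forecaster expected a strongly exothermic bond formation, a small intrinsic barrier and an early transition state. It reasoned that the tether must twist the allyl group to reach C7, and that this should add some cost. The forecaster expected frozen rotations of the allyl chain to add an entropy cost to the free energy barrier. It reasoned that an early transition state should leave the forming bond long. The forecaster assumed that the ring constraint would change that separation only slightly.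

Now I go to the computed structures. I take the reactant: it has C7-C2 of length 1.32 Å in the path's first minimum. I turn to the transition state, which shows C7-C4 at 2.33 Å at the saddle point and C7-C2 measuring 1.35 Å at the saddle point. The forecast of 2.30 Å for C7-C4 came out 0.03 Å too short. I check the product, which has a C7-C4 distance of 1.51 Å at the path's end and C7-C2 measuring 1.48 Å at the path's product end.

Next comes the energy. Here barriers count from the reactant-side minimum, in gas-phase free energy (1 atm, 298 K, low modes treated after Grimme). Both geometries and energies stem from a neural network potential, OrbMol v2. I commit to the height: this closure has a barrier of 6.7 kcal/mol. The blind forecast of 9.5 kcal/mol for the barrier ended up 2.8 kcal/mol too high. Where does the step land? The ring closure comes with a reaction energy of -37.9 kcal/mol, between the two end minima. The barrier rests on a single initial conformer. The potential imitates ωB97M-V/def2-TZVPD.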